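The reaction as drawn is `COC(=O)[C:5]1=[C:6](c2ccccc2Cl)[N:10](C)[C:4](=[O:3])[C:9]1=[O:2]>>COC(=O)[C:5](/[C:6](c1ccccc1Cl)=[N:10]/C)=[C:9]=[O:2].[C-:4]#[O+:3]`. The step drawn here, read from left to right, is a loss of carbon monoxide from a pyrrole-2,3-dione to an imidoylketene.

Start with what sits around the bonds that change. The ring of the reactant has five atoms: C4, C9, C5, C6 and N10. N10 is an amide nitrogen: it carries a methyl group and is bonded to the carbonyl carbon C4 and to C6. C4 bears O3 as a carbonyl oxygen and is bonded to C9, itself a ketone carbon bearing O2. C9 is bonded to C5, which carries the methyl ester group. C5 and C6 are joined by a double bond, and C6 carries an ortho-chlorophenyl group.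

Two bonds break: N10-C4 and C4-C9. C4 leaves with O3 as carbon monoxide, drawn with a triple bond, a negative charge on carbon and a positive charge on oxygen. N10-C6 rises to a double bond, and N10 is an imine nitrogen in the open-chain product `C/[N:10]=[C:6](/[C:5](=[C:9]=[O:2])C(=O)OC)c1ccccc1Cl`. C5-C6 drops to a single bond. C9-C5 rises to a double bond, and C9, with O2 as its only other neighbour, is the ketene carbon. The ring of five atoms is gone from this product.

Every barrier is taken from the reactant at its lowest located minimum; one level serves throughout, B3LYP-D3(BJ)/def2-SVP, and the energies are electronic; nothing was optimised in a solvent model: the gas-phase geometries are kept, and the energy in such a model is computed on them as they are. The barrier of this step is 51.1 kcal/mol in a conductor-like polarizable continuum model of acetonitrile, 52.4 kcal/mol in the SMD (solvation model based on density) continuum model of acetonitrile: the change of model shifts the barrier by +1.3 kcal/mol. Among the steps counted for the class, 245 in all, the median shift of the barrier is +1.6 kcal/mol; eight of ten lie between +1.3 kcal/mol and +1.9 kcal/mol; this step is one of the counted; it lies at the lower edge of that span. Where a further step of this class comes in, add 1.6 kcal/mol to its barrier in the conductor-like model of acetonitrile to estimate the one in the SMD model of acetonitrile, plus or minus 0.3 kcal/mol (so far does the span reach from its median); the margin is as wide as the shift scatters in the class and says nothing of a model's accuracy. For the step at hand, 51.1 kcal/mol plus 1.6 kcal/mol gives 52.7 kcal/mol; in the SMD model of acetonitrile the calculation finds 52.4 kcal/mol, a distance of 0.3 kcal/mol, inside the margin; without the 1.6 kcal/mol of the rule the gap is 1.3 kcal/mol.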